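A: Start with what is drawn. The reactant `[N:1]#[C:6][C@H:3]1CN=CN1` is a five-membered ring with two nitrogens, and C3 is a ring carbon bearing a hydrogen and the cyano group. One ring neighbour of C3 is the nitrogen that carries a hydrogen, the other is a methylene carbon.

B: And the product?

A: The product `[C-:6]#[N+:1][C@H:3]1CN=CN1` has the same ring, but the two-atom group is turned round: C3 now holds N1, and C6 is the terminal atom with the formal negative charge. So C6-C3 breaks and N1-C3 forms. The three reacting atoms make a three-membered ring at the transition state.

B: What would one expect from that alone?

A: The forecaster pictured the cyano group pivoting about C3 over one saddle, so it expected a single continuous stage. The forecaster reasoned that the old bond would have to lengthen as the group tilts, and that only then could the nitrogen come close enough to bond. The forecaster argued that the symmetric pivot should keep the transition state central.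

B: And the height of the barrier?

A: The forecaster thought that the neighbouring ring nitrogen could support positive charge building on C3, which should bring the barrier down somewhat. It reasoned that giving up the carbon-carbon bond would still keep the barrier high.

B: Then walk the path. Conventions, please.

A: For the energies, energies are given in electronic energy at B3LYP-D3(BJ)/def2-SVP in the gas phase, unless something else is named, and a barrier is counted from the minimum at the reactant end of the path. For the bonding, bond orders are Wiberg bond orders in the IAO basis.

B: Where do the three atoms stand at the start of the stretch?

A: There the calculation gives this for the old and the new contact: 1% into the stretch of the path in which the bonds change, the electronic energy at B3LYP-D3(BJ)/def2-SVP in the gas phase stands at 24.3 kcal/mol above the minimum at the reactant end of the path; N1-C3 is 2.40 Å long (bond order 0.04), C6-C3 is 1.56 Å long (0.93).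

B: Next I would look at the middle, where both distances to C3 should be read side by side.

A: In the calculation, 50% into that stretch the energy stands at 53.1 kcal/mol; N1-C3 is 2.14 Å long (bond order 0.28), C6-C3 is 2.19 Å long (0.27).

B: Where does the saddle itself lie?

A: According to the calculation, the transition state comes at 47% of the stretch of the path in which the bonds change. On its position, the blind forecast that the transition state would be central holds: judged by how far the bond changes have come, the transition state is central.

B: Do the two bonds change side by side?

A: The calculation marks each bond separately: C6-C3 is half changed at 29% of the stretch of the path in which the bonds change, and N1-C3 is half changed at 70% of that stretch. On the sequence, the blind forecast that C6-C3 would change before N1-C3 along the path holds: along the path N1-C3 lags behind C6-C3.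

B: And the shape of the path as a whole?

A: On that, the forecast that the path would run in one stage holds: the path runs in one stage.

B: How high is the climb?

A: The calculation gives a barrier of 53.2 kcal/mol in electronic energy above the minimum at the reactant end of the path at B3LYP-D3(BJ)/def2-SVP in the gas phase. On the same geometries it also gives a barrier of 50.3 kcal/mol in electronic energy above the minimum at the reactant end of the path at ωB97M-V/def2-TZVP//B3LYP-D3(BJ)/def2-SVP in the gas phase.

B: And the guess at the height?

A: As for that, the blind forecast of 40.0 kcal/mol for the barrier in electronic energy above the minimum at the reactant end of the path at B3LYP-D3(BJ)/def2-SVP in the gas phase came out 13.2 kcal/mol too low.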